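Look at the groups around the reacting atoms in this drawing: `Clc1ccc(S[C:1]([O:4][CH2:8][CH:3]=[CH2:5])=[S:2])cc1>>Clc1ccc(S[C:1](=[O:4])[S:2][CH2:5][CH:3]=[CH2:8])cc1`. As drawn, from left to right, this step is a [3,3] rearrangement of an O-allylic thiono compound to the S-allylic thiolo compound, drawn as one step. What sits on C1 in the molecule on the left? You find three heteroatoms there: S2 joined by a double bond, O4 joined by a single bond, and a further sulfur that carries a para-chlorophenyl ring. And what sits on O4? An allyl chain: the methylene carbon C8, then C3 with its one hydrogen, then the terminal methylene carbon C5, joined to C3 by a double bond. Which bonds must change? The new bond S2-C5 forms, and O4-C8 breaks. C1-O4 rises to a double bond, and S2-C1 drops to a single bond. Along the chain, C8-C3 rises to a double bond, and C3-C5 drops to a single bond. What do you see on the right? C5 is now the methylene carbon on S2, and C8 is the terminal methylene carbon of the chain. At the saddle point, the reacting atoms form a ring of six atoms, a boat.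

The barriers told here are electronic energies, all at B3LYP-D3(BJ)/def2-SVP; the structures are the gas-phase ones throughout, and a solvent model is laid on them in single-point calculations; a barrier is counted from the reactant at its lowest located minimum. From the gas phase to a conductor-like polarizable continuum model of toluene this step's barrier goes from 26.3 kcal/mol to 25.5 kcal/mol, a shift of -0.8 kcal/mol with the change of medium. Looking at all 367 counted steps of this class, a median shift of -0.9 kcal/mol is found, and a span of -1.3 kcal/mol to -0.3 kcal/mol for eight of ten; this step, itself counted, lies within that span. With a further step of the class in view, the estimate of the barrier in the conductor-like model of toluene is the value in the gas phase less 0.9 kcal/mol, in most cases within 0.6 kcal/mol, the span's greatest distance from the median; what the margin covers is the shift's spread among the counted steps, not a model's error; with 0.6 kcal/mol of margin on 0.9 kcal/mol, eight cases of ten share the sign of the shift, while its size runs from -1.3 kcal/mol to -0.3 kcal/mol. For the step at hand, 26.3 kcal/mol less 0.9 kcal/mol gives 25.4 kcal/mol; in the conductor-like model of toluene the calculation finds 25.5 kcal/mol; the gap, 0.1 kcal/mol, lies inside the margin; had nothing been taken off, 0.8 kcal/mol would lie between the two.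

How often such an estimate holds was counted on some computed cases of the class; for further cases it may hold less often.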